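`CC(C)[C:3]#[CH:4].Cl[B:1](Cl)[Cl:2]>>CC(C)/[C:3](=[CH:4]/[Cl:2])[B:1](Cl)Cl`

`c1csc([C:3]#[CH:4])c1.Cl[B:1](Cl)[Cl:2]>>Cl[B:1](Cl)/[C:3](c1cccs1)=[CH:4]\[Cl:2]`

The two reactions drawn here belong to one class: read from left to right, each is a haloboration of an alkyne, boron and the halogen adding to one side over four centres.

The single change between the two structures is the group on C3: the isopropyl member has an isopropyl group there, the 2-thienyl member a 2-thienyl group. That ring has five atoms, four carbons and one sulfur, and it is joined through the carbon next to sulfur. In both members the organic partner is a terminal alkyne, with C3 triple-bonded to C4 and a hydrogen on C4. The other partner is boron trichloride, where B1 carries three chlorines, one of them labelled Cl2. The changes at the reacting atoms are the same in both reactions: C3-B1 forms, C4-Cl2 forms, and B1-Cl2 breaks. C3-C4, a triple bond in the alkyne, is a double bond in the product. The varied group sits directly on C3, an atom that takes a new bond, and the bond joining it to C3 is drawn alike on both sides. Each product is a chloroalkenyl dichloroborane: C3 bears the varied group and boron with its two remaining chlorines, C4 bears Cl2 and its hydrogen, and boron and Cl2 stand on the same side of the double bond.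

The two barriers have the same kind of zero: the separated molecules; two barriers that lie 1.0 kcal/mol or less apart count as too close to call; each structure is the one optimised at B3LYP-D3(BJ)/def2-SVP, whatever the level of its energy; every barrier below is an electronic energy in the gas phase.

At B3LYP/def2-SVP one finds a barrier of 21.3 kcal/mol for the isopropyl member and of 24.2 kcal/mol for the 2-thienyl member: the isopropyl member has the lower barrier, by 2.9 kcal/mol.

The isopropyl member's barrier stands at 12.8 kcal/mol and the 2-thienyl member's at 15.3 kcal/mol at B3LYP-D3(BJ)/def2-SVP; the isopropyl member's is the lower by 2.5 kcal/mol.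

From B3LYP/def2-SVP to B3LYP-D3(BJ)/def2-SVP the isopropyl member's barrier moves by -8.5 kcal/mol and the 2-thienyl member's by -8.9 kcal/mol; the gap, the 2-thienyl member's barrier less the isopropyl member's, goes from +2.9 kcal/mol to +2.5 kcal/mol: a move of 0.4 kcal/mol.

Across 35 counted pairs of 39 reactions in this class, barriers move by 7.3 kcal/mol in the median, gaps by 0.7 kcal/mol, each taken without its sign; in eight of ten pairs the gap moves by 1.3 kcal/mol at most; 27 of the pairs have a gap that is called at B3LYP/def2-SVP: at B3LYP-D3(BJ)/def2-SVP the order is kept in 26 of these, turned round in none and too close to call in 1; this pair is one of those counted.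

As for a further pair of this class, the gap at B3LYP/def2-SVP carries over to B3LYP-D3(BJ)/def2-SVP as it is, within 1.3 kcal/mol in eight cases of ten; a single barrier is another matter: its median move, 7.3 kcal/mol, is at least twice the gap's, 0.7 kcal/mol; none of these numbers says how accurate either level is.

Here the gap moves by 0.4 kcal/mol, which is within the allowance of 1.3 kcal/mol; the order of the two holds, with the isopropyl member the lower at B3LYP/def2-SVP as at B3LYP-D3(BJ)/def2-SVP.

How often such an estimate holds was counted on some computed cases of the class; for further cases it may hold less often.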